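The fluoro member: `C[C@H:9]1[O:3][C:8](=O)[CH2:4][CH:2]=[C:7]1F>>C/[CH:9]=[C:7](\F)[CH:2]=[CH2:4].O=[C:8]=[O:3]`

The isopropyl member: `CC(C)[C:7]1=[CH:2][CH2:4][C:8](=O)[O:3][C@H:9]1C>>CC(C)/[C:7]([CH:2]=[CH2:4])=[CH:9]\C.O=[C:8]=[O:3]`

The two reactions drawn here belong to one class: read from left to right, each is a retro-hetero-Diels-Alder loss of carbon dioxide from a 3,6-dihydro-2-pyranone to a diene.

Handedness aside, one thing differs between the two reactants: the group on C7. The fluoro member carries a fluorine atom there, the isopropyl member an isopropyl group, and everything else in the two drawings is alike, except that C9 is drawn with opposite handedness, which does not affect the barriers. Each reactant is a six-membered ring of five carbons and one oxygen, with a carbonyl group in the ring and a methyl group on a stereocentre. Going round with the labels: C9 bears that methyl and is joined to O3; O3 is joined to the carbonyl carbon C8; C8 is joined to the methylene carbon C4; C4 is joined to C2; C2 is double-bonded to C7; C7 is joined back to C9. In both members two bonds break, C4-C8 and C9-O3, and no bond forms between atoms that were apart. C2-C7 drops to a single bond. C4-C2 rises to a double bond, C7-C9 rises to a double bond, and O3-C8 rises to a double bond. The products are carbon dioxide, made of C8 and its two oxygens, and an open-chain diene running C4, C2, C7, C9, with the methyl still on C9. The changed group sits on C7, directly bonded to C9, one end of a breaking bond; C7 itself is on neither breaking bond.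

Electronic energy and the gas phase apply to every barrier here; the geometries come from B3LYP-D3(BJ)/def2-SVP for both levels; which barrier is the lower is said only for gaps over 1.0 kcal/mol; either member's barrier starts from the reactant at its lowest located minimum.

The fluoro member comes to a barrier of 45.4 kcal/mol at M06-2X/def2-TZVP, the isopropyl member to one of 44.2 kcal/mol; the gap is 1.2 kcal/mol, and the lower barrier is the isopropyl member's.

The barriers at ωB97M-V/def2-TZVP are 44.0 kcal/mol for the fluoro member and 43.0 kcal/mol for the isopropyl member: 1.0 kcal/mol apart, and so too close to call.

With the change of level the fluoro member's barrier moves by -1.4 kcal/mol and the isopropyl member's by -1.2 kcal/mol; the gap between the two, counted as the isopropyl member's barrier less the fluoro member's, changes from -1.2 kcal/mol to -1.0 kcal/mol, by 0.2 kcal/mol.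

Across 387 counted pairs of 306 reactions in this class, 1.5 kcal/mol is the median size of a barrier's move and 0.2 kcal/mol that of a gap's; eight of ten gaps move by 0.4 kcal/mol or less; the order that is called at M06-2X/def2-TZVP, in 255 pairs, stands at ωB97M-V/def2-TZVP in 243, is turned round in none and is too close to call in 12; this pair is one of those counted.

Turning to a further pair of the class, the gap at ωB97M-V/def2-TZVP is usually found within 0.4 kcal/mol of the gap at M06-2X/def2-TZVP; a single barrier is another matter: its median move, 1.5 kcal/mol, is at least twice the gap's, 0.2 kcal/mol; the 0.4 kcal/mol comes from the spread of the gaps' moves and says nothing of the error of either level.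

Here the gap moves by 0.2 kcal/mol, which is within the allowance of 0.4 kcal/mol; the isopropyl member has the lower barrier at M06-2X/def2-TZVP; at ωB97M-V/def2-TZVP the two are too close to call.

How often such an estimate holds was counted on some computed cases of the class; for further cases it may hold less often.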